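Student: How close can someone get to the barrier and the transition state of this step from the drawings alone?

Let us take stock of what the forecaster could see. It had the two reactants, `C[CH:6]=[O:3]` and `C=[C:8]1C[CH:7]1[OH:2]`, and the single product, `C=[C:8](C[CH:7]=[O:2])[CH:6](C)[OH:3]`. It had the list of bonds that change, and it knew the method and the medium. It saw no energy, no length and no bond order.

The drawings say this much to anyone. In the reactants, C8 and C7 are two members of a three-membered carbon ring; C8 also carries a methylene group by a double bond, and C7 carries the hydroxyl group made of O2 and H2. The other reactant is an aldehyde in which C6 bears a methyl group and a double bond to O3. In the product, C6-C8 is a new bond, O3-H2 is a new bond, C8-C7 is broken and O2-H2 is broken. C7-O2 rises to a double bond, and C6-O3 drops to a single bond. The reacting atoms at the transition state form a ring of six atoms.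

Now the reasoning toward the guesses. The forecaster thought that opening the small ring would be the main help for the reaction. It reasoned, mistakenly, that the hydroxyl group on C7 should make C8-C7 the weakest bond of that ring, since breaking it would turn an alcohol into a carbonyl group; the weakest is in fact the allylic bond from C7 to the other saturated ring carbon. It expected the methyl group on C6 to make the aldehyde somewhat less ready to accept the new bond. The forecaster concluded that the handing over of H2 inside the six-atom ring should all the same keep the barrier moderate. For the geometry, it expected the new carbon-carbon contact to be drawn in but not closed, and it expected O2-H2 to be stretched but not yet broken. The forecaster judged that the transition state would be central between reactants and product.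

Bond orders (Wiberg, IAO basis) and IAO charges are ours, at B3LYP-D3(BJ)/def2-SVP on the geometries of the RGD1 data set. The saddle point and the energies are that set's own: electronic energies at B3LYP-D3/TZVP in the gas phase, each side as the set optimised it, each molecule on its own. The set assigned the saddle point to this reaction with a trained classifier, and it reports no path followed from it at a DFT level.

We begin with the geometry of the saddle point. The optimised structure has C6-C8 at 2.02 Å at the transition state. For that distance, the forecast of 2.10 Å for C6-C8 is 0.08 Å longer than the calculated value and counts as a hit. The bond order belonging to this contact is given as a C6-C8 bond order of 0.45.

Next comes the hydroxyl bond that gives up H2. The saddle point shows O2-H2 at 1.07 Å. The forecast of 1.12 Å for O2-H2 is 0.05 Å longer than the calculated value and counts as a hit. The receiving side of the hydrogen shows O3-H2 at 1.40 Å, and the ring bond shows C8-C7 at 1.72 Å. On the two breaking bonds: the bond order of C8-C7 at the transition state, 0.60, and that of O2-H2, 0.59, are about the same. The two carbon-oxygen bonds have a C7-O2 bond order of 1.26 at the transition state and a C6-O3 bond order of 1.42.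

How far has each bond come? Each bond's share of its change between reactant and product answers that. For the two forming bonds, C6-C8 has made 46% of its change in bond order, and O3-H2 has made 34% of its change in bond order. For the two breaking bonds, C8-C7 has made 39% of its change in bond order, and O2-H2 has made 34% of its change in bond order. Over all of them, the four forming and breaking bonds have made 38% of their change in bond order on average. As to where the saddle point lies between the two sides: the blind forecast that the transition state would be central does not hold: the saddle point is early.

The energies remain. The calculation gives a -41.7 kcal/mol reaction energy. For the way back it finds a 66.1 kcal/mol reverse barrier above the product. The forward climb comes out as a 24.4 kcal/mol barrier above the separate reactants. Set beside that number, the blind forecast of 27.0 kcal/mol for the barrier lies 2.6 kcal/mol over the calculated value.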